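Let us start at the board with the bonds. In `COC(OC)/[CH:9]=[CH:4]\[O:3][CH2:6][CH:7]=[CH2:2]` the bond C9-C2 forms and the bond O3-C6 breaks. Around them the drawn double bonds move over: C4-O3 rises to a double bond, C6-C7 rises to a double bond, C9-C4 drops to a single bond, and C7-C2 drops to a single bond. What comes out is `COC(OC)[C@@H:9]([CH2:2][CH:7]=[CH2:6])[CH:4]=[O:3]`, an aldehyde that carries the allyl group on C9, next to the carbon that bears the two methoxy groups. At the transition state the reacting atoms form a ring of six atoms, and its shape in the calculation is a boat.

Now we ask what we mean when we say the barrier of this saddle point. How high is it, in which kind of energy, and counted from where? We need a convention before we write anything down: what follows is electronic energy at ωB97M-V/def2-TZVP on geometries from B3LYP-D3(BJ)/def2-SVP in the gas phase wherever nothing else is named, with each barrier counted from the reactant at its lowest located minimum. In that convention the computed climb is a barrier of 35.7 kcal/mol in electronic energy above the reactant at its lowest located minimum at ωB97M-V/def2-TZVP//B3LYP-D3(BJ)/def2-SVP in the gas phase.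

We walk through the kinds of energy one at a time. With the vibrations in their ground states included, going from electronic energy to electronic energy with zero-point energy at B3LYP-D3(BJ)/def2-SVP in the gas phase moves the barrier, counted from the reactant at its lowest located minimum, by 0.9 kcal/mol, which counts as about the same. The enthalpy of activation is the difference in heat content between the saddle point and the reactant, thermal energy of motion included. For our allyl vinyl ether, going from electronic energy to enthalpy at B3LYP-D3(BJ)/def2-SVP in the gas phase lowers the barrier, counted from the reactant at its lowest located minimum, by 1.6 kcal/mol. Next on the board is the free energy, where the calculation arrives at a barrier of 37.3 kcal/mol in free energy (harmonic, 1 atm) above the reactant at its lowest located minimum at ωB97M-V/def2-TZVP//B3LYP-D3(BJ)/def2-SVP in the gas phase. What happens when the low modes are treated after Grimme? We then get a barrier of 36.1 kcal/mol in free energy (low modes after Grimme, 1 atm) above the reactant at its lowest located minimum at ωB97M-V/def2-TZVP//B3LYP-D3(BJ)/def2-SVP in the gas phase. And what of the standard state? With the other standard state we write down a barrier of 36.1 kcal/mol in free energy (low modes after Grimme, 1 M) above the reactant at its lowest located minimum at ωB97M-V/def2-TZVP//B3LYP-D3(BJ)/def2-SVP in the gas phase.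

That leaves the starting point of the count. The path that runs back from the saddle point ends in a minimum of its own at the reactant end, and from there the same saddle point has a barrier of 34.1 kcal/mol in electronic energy above the minimum at the reactant end of the path at ωB97M-V/def2-TZVP//B3LYP-D3(BJ)/def2-SVP in the gas phase.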